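Bonds to make in `O=[C:7]=[CH:8]Cl.CC[C:1](C)=[C:9]=O>>CC[C@@:1]1(C)[C:7](=O)[C@H:8](Cl)[C:9]1=O`: C8-C9 forms and C7-C1 forms. As drawn, from left to right, this step is a [2+2] cycloaddition of two ketenes to a cyclobutane-1,3-dione. Note to self, get the atoms straight. On the left are two ketenes. In chloroketene, C7 is the carbon double-bonded to oxygen, and C8 is its partner, carrying hydrogen and chlorine. In ethyl methyl ketene, C9 is the carbon double-bonded to oxygen, and C1 is its partner, carrying the ethyl and methyl groups. Each new bond joins the oxygen-bearing carbon of one ketene to the substituted carbon of the other. C8-C7 drops to a single bond, and C1-C9 drops to a single bond. The product has a ring of four carbons, with the carbonyl carbons C7 and C9 alternating with C1 and C8. C1 now has four carbon neighbours: the ethyl carbon, the methyl carbon, C7 and C9. C8 has hydrogen, chlorine, C7 and C9. Both C1 and C8 are drawn with a defined configuration. Every barrier here is an electronic energy at B3LYP-D3(BJ)/def2-SVP; nothing was optimised in a solvent model: the gas-phase geometries are kept, and the energy in such a model is computed on them as they are; every barrier is taken from the separated molecules. This step's barrier is 17.9 kcal/mol in the gas phase and 14.1 kcal/mol in a conductor-like polarizable continuum model of acetonitrile, and the shift is -3.8 kcal/mol. Taking the 45 counted steps of the class together, the shift of the barrier has -4.7 kcal/mol as its median and -6.5 kcal/mol to -3.3 kcal/mol as the span of eight in ten; this step, itself counted, lies within that span. For a further step that belongs to this class, the barrier in the gas phase less 4.7 kcal/mol serves as the estimate of the one in the conductor-like model of acetonitrile, the margin being 1.8 kcal/mol (so far does the span reach from its median); no error of a continuum model is in that margin, only the spread of the shift. This step's barrier by the rule is 17.9 kcal/mol less 4.7 kcal/mol, which is 13.2 kcal/mol; computed in the conductor-like model of acetonitrile, the barrier is 14.1 kcal/mol; the gap, 0.9 kcal/mol, lies inside the margin; the barrier in the gas phase, left as it is, lies 3.8 kcal/mol from the value computed in the conductor-like model of acetonitrile.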